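In `c1coc([C:4](/[CH:2]=[CH:3]\[CH:8]=[CH2:1])=[O:5])n1>>c1coc([C:4]2=[CH:2][CH:3]=[CH:8][CH2:1][O:5]2)n1` the one bond to be made is C1-O5, and no bond is broken outright. As drawn, from left to right, this step is a 6 pi electrocyclic ring closure.

The reactant `[CH2:1]=[CH:8]/[CH:3]=[CH:2]\[C:4](=[O:5])c1ncco1` is an open-chain ketone. Its carbonyl carbon C4 carries the double-bonded oxygen O5 and has two other neighbours: C2 of the chain, and the carbon of an oxazole ring that lies between the ring oxygen and the ring nitrogen. The chain attached to C4 consists of C2, C3, C8 and C1, in that order. C2, C3 and C8 each bear one hydrogen, and C1 is the methylene end of the chain, with two hydrogens. Double bonds join C2 to C3 and C8 to C1, and the single bond C8-C3 links these two double bonds. The C3-C2 double bond is drawn with C4 and C8 on the same side. The six atoms O5, C4, C2, C3, C8 and C1 thus form an unbranched sequence with O5 and C1 at its ends, and the oxazole ring on C4 is the one group other than hydrogen on these six atoms.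

Every other change in the same step is a change of bond order. C4-O5 drops to a single bond, C2-C4 rises to a double bond, C3-C2 drops to a single bond, C8-C3 rises to a double bond, and C1-C8 drops to a single bond. No hydrogen changes its place, and the bonds of the oxazole ring stay as drawn.

The product `[CH:3]1=[CH:8][CH2:1][O:5][C:4](c2ncco2)=[CH:2]1` holds a new six-membered ring of five carbons and one oxygen. O5 now bears C1 and C4, C1 bears O5 and C8 along with its two hydrogens, and C4 bears O5, C2 and the oxazole ring.

In this class one molecule passes through the saddle point; level, geometries and harmonic frequencies: B3LYP-D3(BJ)/def2-SVP; an ideal gas, 298.15 K, 1 atm; barriers count from the reactant at its lowest located minimum. A Gibbs free energy of activation adds to the electronic barrier the changes in zero-point energy, thermal enthalpy and, times minus the temperature, entropy. A correction of +1.0 kcal/mol leads from 21.8 kcal/mol in electronic energy to 22.8 kcal/mol in free energy. One molecule keeps its translation and nearly all its rotation: the entropy term alone comes to +2.0 kcal/mol. Over 173 counted reactions of the class: a median of +0.8 kcal/mol, 0.0 kcal/mol to +1.3 kcal/mol for four in five; here it lies inside that range. Adding 0.8 kcal/mol to the electronic barrier of each of these reactions gave the one in free energy to within 0.8 kcal/mol in at least four cases in five: the margin to keep. This reaction's own sum, 22.6 kcal/mol, misses the computed 22.8 kcal/mol by 0.2 kcal/mol: inside the margin.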